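Which ring of atoms holds the bonds that change? It is the ring of the reactant in `O=[S@:4]1[CH2:9][C:7](Cl)=[CH:6][CH2:5][O:8]1>>O=[S:4]=[O:8].Cl[C:7](=[CH2:9])[CH:6]=[CH2:5]`, which runs through S4, C9, C7, C6, C5 and O8 and closes back at S4.

The step drawn here, read from left to right, is a retro-hetero-Diels-Alder loss of sulfur dioxide from a sultine to a diene.

What does the reactant carry at these atoms? S4 is a sulfur atom with single bonds to C9 and O8 and a double bond to an oxygen outside the ring, and it is drawn as a stereocentre. C9 and C5 are methylene carbons. C7 bears the chlorine and is double-bonded to C6, which bears one hydrogen.

Which bonds break? There are two: C9-S4 and C5-O8.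

What is new in the products? C9-C7 and C6-C5 are now double bonds, and C7-C6 drops to a single bond, which leaves C9 and C5 as the methylene ends of the diene. O8-S4 rises to a double bond, and S4 now bears two oxygens, each by a double bond.

In this class one molecule passes through the saddle point; level, geometries and harmonic frequencies: B3LYP-D3(BJ)/def2-SVP; an ideal gas, 298.15 K, 1 atm; barriers count from the reactant at its lowest located minimum. This step's numbers are for its exo transition state. Three terms lead from the electronic barrier to the free energy of activation: zero-point energy, thermal enthalpy, and minus the temperature times the entropy, each as a change. This step has an electronic barrier of 21.1 kcal/mol; in free energy it stands at 19.0 kcal/mol: a correction of -2.1 kcal/mol. Taken alone the entropy term amounts to -0.4 kcal/mol; with one molecule, translation is kept and rotation nearly so, and what changes is vibration. The class is counted over 324 steps: their median correction is -1.9 kcal/mol, and four in five of them fall between -2.3 kcal/mol and -1.2 kcal/mol; the step told here lies inside that range. The rule to carry over: electronic barrier less 1.9 kcal/mol gives the barrier in free energy, within 0.7 kcal/mol for at least four in five counted steps. The rule's answer for this step is 19.2 kcal/mol, the calculated barrier 19.0 kcal/mol; they part by 0.2 kcal/mol: inside the margin.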